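Look at the two structures side by side. The forecaster thought at once of an acetyl group changing partners. You can read the bookkeeping from the drawing of `[H]/[N:2]=[C:9](/C)[CH:7](N)[C:6](C)=O`. C6 is the carbonyl carbon of the acetyl group, and it hangs on C7, the carbon that also bears the amino group. C7 is joined to C9, the imine carbon with its methyl group, and C9 carries N2. In `C[C:6](=O)[NH:2]/[C:9](C)=[CH:7]/N` the acetyl group sits on nitrogen. So N2-C6 forms and C6-C7 breaks. The double bond moves as well: N2-C9 drops to a single bond and C9-C7 rises to a double bond. How many atoms take part? Four, namely N2, C9, C7 and C6, and they make up the ring of the transition state.

What did the forecaster make of that ring? The forecaster reasoned that the nitrogen lone pair would have to reach C6 while C6 was still attached to C7. It reasoned that a ring of four atoms would force awkward angles, so a costly passage was to be expected even toward a more stable product. The forecaster thought that the amino group on C7 would ease the stretching of the carbon-carbon bond somewhat. From this it guessed its barrier.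

And the partial bonds? The forecaster expected the breaking carbon-carbon bond to be clearly stretched. It reasoned that a good nucleophile meeting a carbonyl carbon should already have drawn close, so the new bond to nitrogen should be the tighter of the two contacts. The forecaster pictured both bonds as engaged at the top of the path, and it concluded that the transition state would be central.

Now let the calculation speak, geometry first. You start from a C6-C7 distance of 1.55 Å at the reactant end of the path. At the saddle point the calculation gives N2-C6 at 2.07 Å and C6-C7 at 2.22 Å at the transition state. The new bond finishes as an N2-C6 distance of 1.37 Å at the product end of the path. The stationary point carries a single imaginary frequency of 388i cm-1, and of the stretching of the two forming and breaking bonds in the imaginary mode, N2-C6 makes up 73%.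

How far has each bond come? One word on terms before you answer: by bond order is meant the Wiberg bond order in the IAO basis, by charge the IAO charge, at B3LYP-D3(BJ)/def2-SVP. The calculation gives a bond order of 0.32 for N2-C6 at the transition state and a bond order of 0.24 for C6-C7. Counted as progress, N2-C6 has covered 26% of the way to its product bond order, while C6-C7 has covered 76% of the way to its product bond order. As for the sequence, along the path N2-C6 lags behind C6-C7. On average, the two forming and breaking bonds have made 51% of their change in bond order on average at the transition state. The other two ring bonds stand at a bond order of 1.22 for C9-C7 and a bond order of 1.20 for N2-C9. What happens to the nitrogen on the way? The calculation goes from N2 with a charge of -0.43 e at the reactant end of the path to N2 with a charge of -0.55 e at the transition state. As for the profile, the path has a single stage.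

How high is the pass? You need the convention before any energy: what follows is electronic energy at ωB97M-V/def2-TZVP on geometries from B3LYP-D3(BJ)/def2-SVP in the gas phase wherever nothing else is named, with each barrier counted from the minimum at the reactant end of the path. For the acetyl shift the calculation gives a barrier of 61.5 kcal/mol in electronic energy above the minimum at the reactant end of the path at ωB97M-V/def2-TZVP//B3LYP-D3(BJ)/def2-SVP in the gas phase. Across the whole step it gives a reaction energy of -8.9 kcal/mol in electronic energy between the minima at the two ends of the path at ωB97M-V/def2-TZVP//B3LYP-D3(BJ)/def2-SVP in the gas phase.

Now go through the forecast item by item. On the height of the pass: the blind forecast of 40.0 kcal/mol for the barrier in electronic energy above the minimum at the reactant end of the path at ωB97M-V/def2-TZVP//B3LYP-D3(BJ)/def2-SVP in the gas phase came out 21.5 kcal/mol too low. On the bond to nitrogen: the blind forecast of 1.80 Å for N2-C6 at the transition state came out 0.27 Å too short. On the carbon-carbon bond: the forecast of 2.05 Å for C6-C7 came out 0.17 Å too short. On the place of the saddle point along the path: the blind forecast that the transition state would be central holds: this is a central transition state.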